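`CCC(=O)[N-:6][N+:3](C)=[CH2:5].COC[C:7]#[CH:1]>>CCC(=O)[N:6]1[N:3](C)[CH2:5][C:7](COC)=[CH:1]1`

`CCC(=O)[N-:6][N+:3](C)=[CH2:5].CC[C:7]#[CH:1]>>CCC(=O)[N:6]1[N:3](C)[CH2:5][C:7](CC)=[CH:1]1`

The two reactions shown share their class: either one, taken from left to right as drawn, is a 1,3-dipolar cycloaddition of an azomethine imine to an alkyne.

Both members share one left-hand molecule, an azomethine imine in which N3 carries a positive formal charge, a methyl group and a double bond to the methylene carbon C5, while N6, with a negative formal charge, carries a propanoyl group. The other left-hand molecule in each member is a terminal alkyne, with C7 triply bonded to C1 and a hydrogen on C1. On the right-hand side of each reaction stands a single molecule with a five-membered ring that holds two bonded nitrogen atoms. Its ring runs N6, N3, C5, C7, C1 and back to N6. Two bonds form in both members, C5-C7 and N6-C1. No link between two atoms is gone altogether: C5-N3 drops to a single bond, and C7-C1 drops to a double bond. The formal charges on N3 and N6 are gone. The one group that is changed is the substituent on C7: the methoxymethyl member has a methoxymethyl group there, the ethyl member an ethyl group. On the left-hand side the group sits on the alkyne carbon C7, on the right-hand side on the ring carbon C7, and on each side it stands directly on an atom whose bonds change.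

The structures of reactants and products were optimised once, in the gas phase, and both media use them; a difference of 1.0 kcal/mol or less is too close to call; above that, the lower reaction energy is the more negative or less positive one; only the medium changes; the reaction energies stay electronic and at B3LYP-D3(BJ)/def2-SVP; either member's reaction energy is a difference between the separate, relaxed molecules of the two sides: right-hand side less left-hand side. The reaction energies in the gas phase are -66.6 kcal/mol (the methoxymethyl member) and -64.3 kcal/mol (the ethyl member): the methoxymethyl member is lower in reaction energy by 2.3 kcal/mol. For the reaction energy in a conductor-like polarizable continuum model of acetonitrile the calculation returns -62.1 kcal/mol for the methoxymethyl member and -60.0 kcal/mol for the ethyl member, so that the methoxymethyl member lies 2.1 kcal/mol lower. The ethyl member's reaction energy less the methoxymethyl member's equals the energy of an exchange on paper, in which the ethyl member's reaction runs forwards and the methoxymethyl member's backwards. On going from the gas phase to the conductor-like model of acetonitrile the reaction energy of the methoxymethyl member shifts by +4.5 kcal/mol, the one of the ethyl member by +4.3 kcal/mol; the difference between the two changes by 0.2 kcal/mol, from +2.3 kcal/mol to +2.1 kcal/mol. From 257 reactions of this class 263 pairs were formed and counted: this change of medium shifts a reaction energy by 5.7 kcal/mol and the difference within a pair by 0.6 kcal/mol, median sizes; in eight pairs out of ten the difference changes by at most 1.3 kcal/mol; ranking is possible in the gas phase for 197 pairs: in the conductor-like model of acetonitrile the ranking comes out the same in 179, opposite in none, too close to call in 18; this pair is one of the pairs counted for the class. If a further pair from the class is to be judged, carry the difference in the gas phase over unchanged; eight times out of ten the difference in the conductor-like model of acetonitrile lies within 1.3 kcal/mol of that; the lower member stays the lower in 179 of 197 pairs that can be ranked; for a single reaction energy the median shift is 5.7 kcal/mol: at least twice a difference's 0.6 kcal/mol; the 1.3 kcal/mol reflects how the differences scatter, not how accurate the continuum model is. For this pair the rule is off by 0.2 kcal/mol, a miss within the 1.3 kcal/mol that covers eight pairs in ten; the methoxymethyl member stays the lower member, in the gas phase and in the conductor-like model of acetonitrile.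

How often such an estimate holds was counted on some computed cases of the class; for further cases it may hold less often.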